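The nitrone `CC(C)(C)[N+:5](=[CH2:1])[O-:3]` has a tert-butyl group on N5, an unsubstituted methylene carbon C1 double-bonded to N5, and a formally negative oxygen O3 on the same nitrogen. The alkyne `c1csc([C:6]#[CH:8])c1` has a thienyl ring on C6, and its other triple-bond carbon, C8, carries only hydrogen. The two reacting ends of the nitrone differ, the two ends of the alkyne differ too, and this opens two ways of joining them.

One path, drawn as `CC(C)(C)[N+:5](=[CH2:1])[O-:3].c1csc([C:6]#[CH:8])c1>>CC(C)(C)[N:5]1[CH2:1][CH:8]=[C:6](c2cccs2)[O:3]1`, forms C1-C8 and O3-C6, and the thienyl-bearing carbon ends up bound to oxygen in `CC(C)(C)N1CC=C(c2cccs2)O1`. The rival path, drawn as `CC(C)(C)[N+:5](=[CH2:1])[O-:3].c1csc([C:6]#[CH:8])c1>>CC(C)(C)[N:5]1[CH2:1][C:6](c2cccs2)=[CH:8][O:3]1`, forms C1-C6 and O3-C8, and the same carbon ends up bound to the former methylene carbon in `CC(C)(C)[N:5]1[CH2:1][C:6](c2cccs2)=[CH:8][O:3]1`. Each product is a ring of five atoms: N5, O3, C1 and the two alkyne carbons. In both products, C1-N5 drops to a single bond, and C6 and C8 remain joined by a double bond in the ring.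

From these structures the forecaster reasoned that both frontier orbitals of the alkyne would have their larger coefficient on C8. The forecaster reasoned that the thienyl ring would delocalize density away from C6. The forecaster expected the leading orbital interaction to join a donating orbital at C8 to an accepting orbital at C1. That interaction would pair O3 with C6. The forecaster argued that a thienyl ring at the oxygen end would stay remote from the tert-butyl group on N5. The forecaster expected that the path with the substituted carbon at oxygen would have the lower barrier.

The energies that now enter keep to one convention: unless something else is named, an energy here is an electronic energy at ωB97M-V/def2-TZVP on geometries from B3LYP-D3(BJ)/def2-SVP in the gas phase and a barrier is counted from the separated molecules. The blind forecast that the substituted carbon at oxygen path would have the lower barrier does not hold: the barrier in electronic energy above the separated molecules at ωB97M-V/def2-TZVP//B3LYP-D3(BJ)/def2-SVP in the gas phase on the substituted carbon at carbon path, 12.8 kcal/mol, and that on the substituted carbon at oxygen path, 13.3 kcal/mol, are about the same. Put as a gap, the barrier in electronic energy above the separated molecules at ωB97M-V/def2-TZVP//B3LYP-D3(BJ)/def2-SVP in the gas phase of the substituted carbon at oxygen path and that of the substituted carbon at carbon path lie 0.5 kcal/mol apart, which counts as about the same. On the choice between the paths, the substituted carbon at carbon path and the substituted carbon at oxygen path lie too close to name a winner.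

What of the two products, isomers that differ only in where the thienyl ring sits on the ring? The reaction energy in electronic energy between the separate, relaxed molecules of the two sides at ωB97M-V/def2-TZVP//B3LYP-D3(BJ)/def2-SVP in the gas phase on the substituted carbon at carbon path, -50.1 kcal/mol, and that on the substituted carbon at oxygen path, -50.9 kcal/mol, are about the same.

Attention now moves to the transition states, where the reacting atoms form a ring of five atoms in both paths. For what comes next, bond orders are Wiberg bond orders in the IAO basis and charges are IAO charges, at B3LYP-D3(BJ)/def2-SVP. The transition state is early in both paths. The two paths are about the same in the mean share of their change in bond order that the two forming bonds have made and the charge on C1, all at the transition state.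

Is the balance of the two forming bonds the same in both? On the path that joins C1 to C6, at the transition state of the substituted carbon at carbon path, O3-C8 and C1-C6 are about equally far along. On the path that joins C1 to C8, at the transition state of the substituted carbon at oxygen path, C1-C8 is further along than O3-C6. One number describes that balance for each path: the synchronicity at the transition state of the substituted carbon at carbon path, 0.99, is larger than that at the transition state of the substituted carbon at oxygen path, 0.68.

Charges come next, atom by atom. At the oxygen, the charge on O3 at the transition state of the substituted carbon at oxygen path, -0.45 e, is more negative than that at the transition state of the substituted carbon at carbon path, -0.41 e. The two alkyne carbons of the substituted carbon at carbon path show a charge of -0.12 e on C6 at the transition state of the substituted carbon at carbon path and a charge of -0.13 e on C8. The same pair on the substituted carbon at oxygen path shows a charge of -0.23 e on C8 at the transition state of the substituted carbon at oxygen path and a charge of 0.00 e on C6.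

A final comparison concerns the level behind the geometries: the barrier in electronic energy above the separated molecules at B3LYP-D3(BJ)/def2-SVP in the gas phase on the substituted carbon at carbon path, 7.4 kcal/mol, and that on the substituted carbon at oxygen path, 6.8 kcal/mol, are about the same.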